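The bonds that have to be made and broken are read from the drawn reaction, `COC(OC)[C@@:5]1(C)[CH2:3][C:2](=O)[O:9]1>>COC(OC)[C:5](C)=[CH2:3].O=[C:2]=[O:9]`. As drawn, from left to right, this step is a loss of carbon dioxide from a beta-lactone ([2+2] cycloreversion to an alkene). Two bonds break: C3-C2 and C5-O9. C3-C5 rises to a double bond, and O9-C2 rises to a double bond. Neither of these two joins atoms that stand apart in the reactant. The reactant, `COC(OC)[C@@:5]1(C)[CH2:3][C:2](=O)[O:9]1`, is a four-membered lactone ring of three carbons and one oxygen. C2 carries the carbonyl oxygen and is bonded to the methylene carbon C3 and to the ring oxygen O9. C5, bonded to both C3 and O9, carries a methyl group and a dimethoxymethyl group, an acetal carbon with two methoxy groups and one hydrogen, and C5 is a stereocentre as drawn. The product side holds two separate molecules. One is carbon dioxide, `O=[C:2]=[O:9]`, in which C2 is doubly bonded to O9 and to the former carbonyl oxygen. The other, `[CH2:3]=[C:5](C)C(OC)OC`, is an alkene whose methylene end is C3 and whose other end, C5, is no stereocentre. The geometries come from B3LYP-D3(BJ)/def2-SVP and stay the same at both levels; electronic energies in the gas phase are used throughout; reaction energies are differences between the separate, relaxed molecules of the two sides. The reaction energy of this step is -8.5 kcal/mol at B3LYP/def2-SVP, -4.3 kcal/mol at B3LYP-D3(BJ)/def2-SVP; the shift is +4.2 kcal/mol. For this class (172 counted steps), the median shift is +4.2 kcal/mol and eight of ten fall between +3.4 kcal/mol and +4.8 kcal/mol; this step is among those counted and lies inside that span. For a further step in this class, the class's rule gives that step's reaction energy at B3LYP-D3(BJ)/def2-SVP as the one at B3LYP/def2-SVP plus 4.2 kcal/mol; 0.8 kcal/mol is the margin, that span's farthest reach from its median; such a margin covers the move from one level to the other and says nothing of the error left at the second. Worked on this step, -8.5 kcal/mol plus 4.2 kcal/mol makes -4.3 kcal/mol: the value at B3LYP-D3(BJ)/def2-SVP, to the tenth.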